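`C[Si](C)(C)/[CH:4]=[CH:2]\[CH2:8][O:5][CH:6]=[CH2:7]`

Six atoms carry the whole change: C4, C2, C8, O5, C6 and C7, which at the saddle point make up a ring of six atoms in a boat shape. In the reactant `C[Si](C)(C)/[CH:4]=[CH:2]\[CH2:8][O:5][CH:6]=[CH2:7]` they stand as an open chain. C4 bears the trimethylsilyl group at one end, and C7 is the methylene carbon at the other end.

Which bonds have to change to reach `C[Si](C)(C)[C@@H:4]([CH2:7][CH:6]=[O:5])[CH:2]=[CH2:8]`? C7-C4 forms and O5-C8 breaks. Around the ring, C6-O5 rises to a double bond and C8-C2 rises to a double bond, while C7-C6 drops to a single bond and C2-C4 drops to a single bond. The silyl group stays on C4, which becomes a stereocentre.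

How high is the saddle point, and counted how? A convention comes before any value: barriers are counted from the reactant at its lowest located minimum; unless something else is named they are given in electronic energy, in the gas phase, at ωB97M-V/def2-TZVP//B3LYP-D3(BJ)/def2-SVP. On that footing the calculation finds a barrier of 38.3 kcal/mol in electronic energy above the reactant at its lowest located minimum at ωB97M-V/def2-TZVP//B3LYP-D3(BJ)/def2-SVP in the gas phase.

What does the zero-point energy do to this value? Computed from the frequencies, going from electronic energy to electronic energy with zero-point energy at B3LYP-D3(BJ)/def2-SVP in the gas phase lowers the barrier, counted from the reactant at its lowest located minimum, by 1.4 kcal/mol. The step then has a barrier of 36.9 kcal/mol in electronic energy with zero-point energy above the reactant at its lowest located minimum at ωB97M-V/def2-TZVP//B3LYP-D3(BJ)/def2-SVP in the gas phase.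

And the enthalpy? Here going from electronic energy to enthalpy at B3LYP-D3(BJ)/def2-SVP in the gas phase lowers the barrier, counted from the reactant at its lowest located minimum, by 1.9 kcal/mol. The optimised structures yield a barrier of 36.4 kcal/mol in enthalpy above the reactant at its lowest located minimum at ωB97M-V/def2-TZVP//B3LYP-D3(BJ)/def2-SVP in the gas phase.

Where does the free energy stand? In the harmonic treatment, going from electronic energy to free energy (harmonic, 1 atm) at B3LYP-D3(BJ)/def2-SVP in the gas phase moves the barrier, counted from the reactant at its lowest located minimum, by 0.2 kcal/mol, which counts as about the same. This leaves a barrier of 38.5 kcal/mol in free energy (harmonic, 1 atm) above the reactant at its lowest located minimum at ωB97M-V/def2-TZVP//B3LYP-D3(BJ)/def2-SVP in the gas phase.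

Does the treatment of the low modes matter? With it, going from electronic energy to free energy (low modes after Grimme, 1 atm) at B3LYP-D3(BJ)/def2-SVP in the gas phase moves the barrier, counted from the reactant at its lowest located minimum, by 0.5 kcal/mol, which counts as about the same. The result is a barrier of 37.8 kcal/mol in free energy (low modes after Grimme, 1 atm) above the reactant at its lowest located minimum at ωB97M-V/def2-TZVP//B3LYP-D3(BJ)/def2-SVP in the gas phase.

What do other levels of theory make of the same geometries? Side by side, on the geometries optimised at B3LYP-D3(BJ)/def2-SVP, the saddle point's and those of the minima on both sides, the barrier in electronic energy above the reactant at its lowest located minimum in the gas phase comes to 31.6 kcal/mol at B3LYP-D3(BJ)/def2-SVP, 35.3 kcal/mol at PBE0-D3(BJ)/def2-SVP, 39.5 kcal/mol at ωB97X-D/def2-SVP and 38.3 kcal/mol at ωB97M-V/def2-TZVP. For one of them, set against B3LYP-D3(BJ)/def2-SVP, PBE0-D3(BJ)/def2-SVP//B3LYP-D3(BJ)/def2-SVP raises the barrier, counted from the reactant at its lowest located minimum, by 3.7 kcal/mol, both in electronic energy in the gas phase. For another, set against B3LYP-D3(BJ)/def2-SVP, ωB97X-D/def2-SVP//B3LYP-D3(BJ)/def2-SVP raises the barrier, counted from the reactant at its lowest located minimum, by 7.9 kcal/mol, both in electronic energy in the gas phase.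

One choice remains, the standard state. For a dissolved species it is a fixed reference concentration, one mole per litre, in place of the fixed reference pressure used for a gas. What does the change of reference do to a step that turns one molecule into one molecule? In that standard state the step shows a barrier of 38.5 kcal/mol in free energy (harmonic, 1 M) above the reactant at its lowest located minimum at ωB97M-V/def2-TZVP//B3LYP-D3(BJ)/def2-SVP in the gas phase.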